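What happens to the barrier of this ring closure when the cyclopropyl group on the ketone partner is exchanged for a trifluoromethyl group?

Let us begin with the drawings, and take them slowly. The reaction of the cyclopropyl member is `C[C:1](=[O:9])[CH:2]=[C:8]=[O:3].C[C:7](CC1CC1)=[O:4]>>C[C:1]1=[CH:2][C:8](=[O:3])[O:4][C@:7](C)(CC2CC2)[O:9]1`. The ketone `C[C:7](=[O:4])CC1CC1` carries a methyl group and a methylene on its carbonyl carbon C7, and the cyclopropyl ring hangs on that methylene. In `C[C:7](=[O:4])CC(F)(F)F` a trifluoromethyl group stands on the same methylene. The other partner, `C[C:1](=[O:9])[CH:2]=[C:8]=[O:3]`, is identical in both members. Now see what must change: O9-C7 forms, and C8-O4 forms. C7-O4, C1-O9 and C2-C8 each drop to a single bond, and C1-C2 rises to a double bond. The product `C[C:1]1=[CH:2][C:8](=[O:3])[O:4][C@:7](C)(CC2CC2)[O:9]1` holds a six-membered ring. The exchanged group sits one carbon away from C7, on an atom that keeps all its bonds.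

The forecaster reasoned that O9-C7 would be essentially a nucleophilic addition to a ketone. It expected the trifluoromethyl group to withdraw density through the bonds and to make C7 more electrophilic. That should strengthen the O9-C7 interaction at the transition state. The forecaster thought O4 would become less nucleophilic, but it judged that the gain at C7 should outweigh that loss. The intervening methylene should attenuate the effect, and the forecaster expected the trifluoromethyl member to have the lower barrier by an attenuated gap.

Unless something else is named, an energy here is an electronic energy at ωB97M-V/def2-TZVP on geometries from B3LYP-D3(BJ)/def2-SVP in the gas phase, and a barrier is counted from the separated molecules. As for the direction of the change, the blind forecast that the trifluoromethyl member would have the lower barrier does not hold: the barrier in electronic energy above the separated molecules at ωB97M-V/def2-TZVP//B3LYP-D3(BJ)/def2-SVP in the gas phase for the cyclopropyl member, 2.0 kcal/mol, is lower than that for the trifluoromethyl member, 3.2 kcal/mol. The blind forecast of 1.8 kcal/mol for the gap by which the trifluoromethyl member would lie below the other, both barriers taken in electronic energy above the separated molecules at ωB97M-V/def2-TZVP//B3LYP-D3(BJ)/def2-SVP in the gas phase, came out 3.0 kcal/mol too large. Going from one member to the other in the calculation, the barrier in electronic energy above the separated molecules at ωB97M-V/def2-TZVP//B3LYP-D3(BJ)/def2-SVP in the gas phase of the cyclopropyl member lies 1.2 kcal/mol below that of the trifluoromethyl member.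

Now open up the two transition states, one question at a time. By bond order is meant the Wiberg bond order in the IAO basis, by charge the IAO charge, at B3LYP-D3(BJ)/def2-SVP. The group stands beside C7. The next things to ask about are O9-C7, C8-O4 and the atoms they join. The two members are about the same in the mean share of their change in bond order that the two forming bonds have made, the charge on O9, the charge on C8, the charge on C7 and the charge on O4, all at the transition state. How evenly do the bonds change in each member? The synchronicity at the transition state of the trifluoromethyl member, 0.74, is larger than that at the transition state of the cyclopropyl member, 0.56. Where on the path do the saddle points lie? The transition state is early in both members. And where does the step end? The reaction energy in electronic energy between the separate, relaxed molecules of the two sides at ωB97M-V/def2-TZVP//B3LYP-D3(BJ)/def2-SVP in the gas phase for the trifluoromethyl member, -29.7 kcal/mol, and that for the cyclopropyl member, -30.3 kcal/mol, are about the same. Finally, with the method of the geometries alone, the barrier in electronic energy above the separated molecules at B3LYP-D3(BJ)/def2-SVP in the gas phase for the trifluoromethyl member, -2.9 kcal/mol, and that for the cyclopropyl member, -3.7 kcal/mol, are about the same.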